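`O=[C:1]=[C:5](F)F.CO[C:2]#[C:4]C(F)(F)F`

The bonds to be made are C5-C4 and C1-C2, and the drawn reaction places them: `O=[C:1]=[C:5](F)F.CO[C:2]#[C:4]C(F)(F)F>>CO[C:2]1=[C:4](C(F)(F)F)[C:5](F)(F)[C:1]1=O`. C1 carries the carbonyl oxygen and C5 the two fluorine atoms; C2 carries the methoxy group and C4 the trifluoromethyl group. C5-C4 joins the difluorinated carbon to the carbon bearing the trifluoromethyl group, and C1-C2 joins the carbonyl carbon to the carbon bearing the methoxy group. The drawing marks no bond as broken, yet C5-C1 drops to a single bond, and C2-C4 drops from a triple to a double bond. The product is a four-membered ring of these four carbons, with the carbonyl oxygen still on C1. The step drawn here, read from left to right, is a [2+2] cycloaddition of a ketene with an alkyne to a cyclobutenone.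

This discussion concerns one saddle point. It and the minima on both sides were optimised at B3LYP-D3(BJ)/def2-SVP, in gas phase, and each further level is a single point on those geometries. What is open can be put as questions. How high does the saddle point lie above the separated molecules? How far does that barrier differ from level to level? And how large is the reaction energy at each level? Energies are given in electronic energy at B3LYP-D3(BJ)/def2-SVP in the gas phase and a barrier is counted from the separated molecules, unless something else is named.

Take the two further levels in turn, and begin with the shifts. With B3LYP-D3(BJ)/def2-SVP as the reference, M06-2X/6-311+G(d,p)//B3LYP-D3(BJ)/def2-SVP gives a barrier, counted from the separated molecules, that is 4.5 kcal/mol higher, in electronic energy in the gas phase. Turning to the remaining level, with B3LYP-D3(BJ)/def2-SVP as the reference, ωB97X-D/6-311+G(d,p)//B3LYP-D3(BJ)/def2-SVP gives a barrier, counted from the separated molecules, that is 5.6 kcal/mol higher, in electronic energy in the gas phase. For the saddle point at which C5-C4 and C1-C2 are being made, the barrier in electronic energy above the separated molecules in the gas phase, always with the saddle point and the minima on both sides as optimised at B3LYP-D3(BJ)/def2-SVP, comes to 7.4 kcal/mol at B3LYP-D3(BJ)/def2-SVP, 11.9 kcal/mol at M06-2X/6-311+G(d,p) and 13.0 kcal/mol at ωB97X-D/6-311+G(d,p).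

Now the far end of the path, the ring product `COC1=C(C(F)(F)F)C(F)(F)C1=O`. For its formation, the calculation arrives at a reaction energy of -83.8 kcal/mol at B3LYP-D3(BJ)/def2-SVP in the gas phase, in electronic energy, between the separate, relaxed molecules of the two sides. Next comes a reaction energy of -81.4 kcal/mol at M06-2X/6-311+G(d,p)//B3LYP-D3(BJ)/def2-SVP in the gas phase, in electronic energy, between the separate, relaxed molecules of the two sides. The remaining level yields a reaction energy of -84.8 kcal/mol at ωB97X-D/6-311+G(d,p)//B3LYP-D3(BJ)/def2-SVP in the gas phase, in electronic energy, between the separate, relaxed molecules of the two sides.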